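A blind forecaster starts from what a drawing offers: the structures, the bonds that change, the level and the medium. It saw no number of the calculation, neither an energy nor a length, and it had no view of the saddle point beyond what it could reason out.

The step as drawn is `C[N:2]1[CH:4]=[C:6](C=O)[C:9](=[O:7])[C:3]1=[O:8]>>C/[N:2]=[CH:4]/[C:6](C=O)=[C:9]=[O:7].[C-:3]#[O+:8]`. As drawn, from left to right, this step is a loss of carbon monoxide from a pyrrole-2,3-dione to an imidoylketene.

The five-membered ring of the reactant holds N2, C4, C6, C9 and C3. N2 bears a methyl group, C6 bears a formyl group, C9 bears O7 and C3 bears O8. N2-C3 and C3-C9 break, so C3 leaves the ring with O8 as carbon monoxide, and C3-O8 rises to a triple bond. The remaining atoms form an open chain in which N2-C4 rises to a double bond, C6-C4 drops to a single bond and C9-C6 rises to a double bond.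

From the structures one would expect the two bonds at C3 to differ. The forecaster reasoned that C3-C9 joined two carbonyl carbons and would be a weak link. C3-C9 should therefore stretch furthest at the transition state. The forecaster judged N2-C3 to be an amide bond stiffened by the nitrogen lone pair. That bond was expected to stretch less. The barrier should be eased by the carbonyl already on the leaving carbon and by the ketene that C9 would become. The forecaster thought that the nitrogen lone pair would help push the imine into place and that the formyl group on C6 would keep the chain conjugated. The forecaster assumed a step uphill in enthalpy, and it concluded that the transition state would be central.

The calculation takes over from here. Unless something else is named, barriers are counted from the reactant at its lowest located minimum and given in enthalpy, in the gas phase, at ωB97M-V/def2-TZVP//B3LYP-D3(BJ)/def2-SVP. For the step as a whole, the computed balance is a 23.0 kcal/mol reaction energy at ωB97M-V/def2-TZVP//B3LYP-D3(BJ)/def2-SVP in the gas phase, in enthalpy, between the separate, relaxed molecules of the two sides. How high is the saddle point on the way there? The climb comes out as a barrier of 34.5 kcal/mol at ωB97M-V/def2-TZVP//B3LYP-D3(BJ)/def2-SVP in the gas phase, in enthalpy, above the reactant at its lowest located minimum. The blind forecast of 38.0 kcal/mol for the barrier in enthalpy above the reactant at its lowest located minimum at ωB97M-V/def2-TZVP//B3LYP-D3(BJ)/def2-SVP in the gas phase turned out 3.5 kcal/mol too high.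

The optimised saddle point carries a single imaginary frequency of 169i cm-1. The path has a single stage. Within that motion, N2-C3 makes up 41% of the stretching of the two breaking bonds in the imaginary mode, and C3-C9 makes up 59% of the stretching of the two breaking bonds in the imaginary mode.

What do the two bonds at C3 look like there? On the nitrogen side, the path runs from N2-C3 at 1.41 Å at the reactant end of the path to N2-C3 at 2.17 Å at the transition state. The forecast of 1.72 Å for N2-C3 turned out 0.45 Å too short. On the carbonyl side, the same path runs from C3-C9 at 1.57 Å at the reactant end of the path to C3-C9 at 2.25 Å at the transition state. The forecast of 2.05 Å for C3-C9 turned out 0.20 Å too short. The guess that N2-C3 would stretch less does not hold: it has lengthened more than C3-C9, though C3-C9 is still the longer bond.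

Bond orders and charges fill in the rest of the structure. The charges are IAO charges and the bond orders are of Wiberg's kind, in the IAO basis, at B3LYP-D3(BJ)/def2-SVP. The bond order of N2-C3 at the transition state, 0.27, and that of C3-C9, 0.25, are about the same. Along the chain that stays, the saddle point has N2-C4 with a bond order of 1.80 at the transition state, C6-C4 with a bond order of 1.10 and C9-C6 with a bond order of 1.42. At the two oxygens, the calculation has C3-O8 with a bond order of 2.37 and C9-O7 with a bond order of 2.02. The leaving carbon carries 0.38 e on C3 at the reactant end of the path and 0.20 e on C3 at the transition state. Its carbonyl neighbour in the ring carries 0.31 e on C9 at the reactant end of the path and 0.45 e on C9 at the transition state.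

How far have the two breaking bonds come at this point? N2-C3 has made 77% of its change in bond order, and C3-C9 has made 71% of its change in bond order. The pair shows a synchronicity of 0.96 at the transition state. On average the two breaking bonds stand at 74% of their change in bond order at the transition state. The blind forecast that the transition state would be central does not hold: this is a late transition state.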